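`CC(=O)[C:3]#[N+:5][O-:2].C[C:9](C#N)=[CH2:8]`

At the saddle point the bonds change in a ring of five reacting atoms, C3, N5, O2, C9 and C8, labelled in the reaction as drawn: `CC(=O)[C:3]#[N+:5][O-:2].C[C:9](C#N)=[CH2:8]>>CC(=O)[C:3]1=[N:5][O:2][C@:9](C)(C#N)[CH2:8]1`. Start with the partners. One is the nitrile oxide `CC(=O)[C:3]#[N+:5][O-:2]`: C3 is triply bonded to N5, N5 bears a formal plus charge, O2 bears a formal minus charge and is singly bonded to N5, and C3 carries an acetyl group. The other is the alkene `[CH2:8]=[C:9](C)C#N`: C8 is a bare methylene end, double bonded to C9, and C9 carries a methyl group and a cyano group. So each partner offers two ends for new bonds, C3 and O2 on the nitrile oxide, C8 and C9 on the alkene. Which end goes to which? The drawing answers that: C3-C8 forms and O2-C9 forms, in the same step. The methylene carbon ends up bonded to the carbon that holds the acetyl group, and the oxygen ends up on the carbon with the methyl and cyano groups. Now read the product `CC(=O)[C:3]1=[N:5][O:2][C@:9](C)(C#N)[CH2:8]1`. It has a five-membered ring holding one oxygen and one nitrogen side by side, with a carbon-nitrogen double bond in the ring. The formal charges of the nitrile oxide are gone. C9 now carries four different groups: O2, C8, the methyl group and the cyano group. The acetyl group and the cyano group come through as drawn, outside the ring. How high is the pass into this ring closure?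

Energies are electronic, at B3LYP-D3(BJ)/def2-SVP; the barrier is counted from the complex of the two partners; each number in a solvent rests on single points at the gas-phase geometries and is set against the gas phase; 0.5 kcal/mol or less counts as about the same. The calculation finds a barrier of 13.8 kcal/mol in the gas phase. With the conductor-like model, acetonitrile lowers the barrier by 3.2 kcal/mol; toluene lowers it by 1.7 kcal/mol. With SMD, acetonitrile lowers the barrier by 3.4 kcal/mol; toluene lowers it by 1.4 kcal/mol. For each solvent the two continuum models, the conductor-like one and SMD, give barriers within 0.5 kcal/mol of each other. By charge is meant the IAO charge. The labelled atoms are the nitrile carbon C3, its nitrogen N5 and oxygen O2 on the one partner, and the methylene carbon C8 and the substituted carbon C9 on the other; C3-C8 and O2-C9 form, C3-N5 drops to a double bond, C8-C9 drops to a single bond, and N5-O2 is drawn single on both sides. At the transition state the labelled atoms bear 0.20 e less charge, signs aside, than at the reactant end of the path. Of every 100 steps computed alike whose labelled atoms bear over 0.10 e less charge, signs aside, at the transition state, acetonitrile in the conductor-like model lowers the barrier in 31, leaves it about the same in 35 and raises it in 34: this step is one of the 31 with the lower barrier; in SMD acetonitrile lowers this step's barrier.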